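What do the bonds do in this step, and what reaction energy belongs to it?

Read from the structures, `Cl[C:2][CH2:1]Cc1ccccc1>>Cl/[CH:2]=[CH:1]/Cc1ccccc1` has a chlorine on the carbene carbon C2 and a benzyl group on the neighbouring carbon C1.

The step drawn here, read from left to right, is a 1,2-shift of hydrogen in a singlet carbene.

The reactant, `Cl[C:2][CH2:1]Cc1ccccc1`, is a neutral chlorocarbene, and C2 is its carbene centre, with two bonds and no hydrogen as drawn. C1 is a carbon with two hydrogens, and one of these is H1. The product, `Cl/[CH:2]=[CH:1]/Cc1ccccc1`, is a neutral alkenyl chloride, one molecule on this side as on the other, and no atom in either drawing bears a formal charge. The new bond on the product side is H1-C2, and the bond that is gone is H1-C1. C1-C2, drawn as a single bond in the reactant, rises to a double bond in the product. Counting hydrogens at the two reacting carbons gives two on C1 and none on C2 in the reactant, and one on each in the product. C2 has two bonds in the reactant and, with the double bond counted twice, four in the product; C1 has four on each side. The chlorine and the benzyl group are drawn trans across the double bond of the product.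

Throughout this class one molecule becomes another; each reaction energy is the difference between the reactant and the product, each at its lowest located minimum: what the product side has, less what the reactant side has; the geometries, the harmonic frequencies and the energies all come from one level, B3LYP-D3(BJ)/def2-SVP in the gas phase. For this step the calculation gives a reaction energy of -60.8 kcal/mol in electronic energy and of -59.2 kcal/mol with zero-point energy: its correction is +1.6 kcal/mol. Zero-point energy is what vibrations hold even at absolute zero; no molecule is gained or lost here, so the correction reflects stiffer or softer vibrations, not more or fewer of them. Whatever the class, over 14,077 computed steps in which one molecule becomes another, the largest with 26 non-hydrogen atoms, the middle one of the corrections is 0.0 kcal/mol; four in five stay between -0.9 kcal/mol and +1.8 kcal/mol; so a step of no known class is estimated by its electronic reaction energy unchanged, with 1.8 kcal/mol as the margin. Set apart as this class, 117 counted steps show a median correction of +1.6 kcal/mol, with +0.8 kcal/mol to +2.0 kcal/mol for four in five; the step told here stands inside that range. Knowing the class sharpens the estimate: add 1.6 kcal/mol to the electronic reaction energy of a further step to reach the one with zero-point energy, margin 0.8 kcal/mol, as far as that range reaches from the median; what the margin covers is the correction's spread, not the error of a reaction energy. Here the rule by the count of molecules leaves -60.8 kcal/mol as it stands, and the calculation gives -59.2 kcal/mol: a gap of 1.6 kcal/mol, inside that rule's margin of 1.8 kcal/mol. With the class's median, -60.8 kcal/mol plus 1.6 kcal/mol, the estimate for this step, -59.2 kcal/mol, meets the computed value to the tenth; the nearer estimate is the class's.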